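`[CH:3]#[N+:6][S-:7].C[CH:2]=[CH2:1]`

Hydrogen is the one substituent on C3 in `[CH:3]#[N+:6][S-:7].C[CH:2]=[CH2:1]>>C[C@H:2]1[CH:3]=[N:6][S:7][CH2:1]1`, a methyl group stands on C2, and C1 is a methylene end. Beyond that methyl group, neither molecule carries a substituent on a reacting atom or next to one.

The step drawn here, read from left to right, is a 1,3-dipolar cycloaddition of a nitrile sulfide to an alkene.

The dipole, `[CH:3]#[N+:6][S-:7]`, is a chain of three heavy atoms: C3 at one end, N6 in the middle with a formal positive charge, and S7 at the other end with a formal negative charge. C3 is joined to N6 by a triple bond, and S7 bears no substituent of its own. The alkene is propene, `C[CH:2]=[CH2:1]`. Its double bond C2-C1 has two unlike ends: C2 bears the methyl group and one hydrogen, and C1 bears two hydrogens. Two different carbon ends thus face two different ends of the dipole, and the drawing fixes one pairing of them.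

Two bonds form, and none breaks. C3-C2 forms between the carbon end of the dipole and the methyl-bearing carbon of the alkene. S7-C1 forms between the sulfur end and the methylene end. C2-C1 drops to a single bond. C3-N6 is drawn triple in the reactant and double in the product.

The product, `C[C@H:2]1[CH:3]=[N:6][S:7][CH2:1]1`, is a new five-membered ring of C1, C2, C3, N6 and S7 with no formal charge. C2 is now a stereocentre, drawn in one configuration, and S7 now bears C1.

Barriers from the separated molecules, in electronic energy, in the gas phase, on geometries optimised at B3LYP-D3(BJ)/def2-SVP. The barrier of this step: 5.5 kcal/mol at B3LYP-D3(BJ)/def2-SVP; 9.9 kcal/mol at ωB97M-V/def2-TZVP; the move, +4.4 kcal/mol. Among the 462 steps of its class computed alike the median move is +5.1 kcal/mol; between +4.1 kcal/mol and +6.2 kcal/mol lie eight of ten: this step lies inside that span. The barrier at B3LYP-D3(BJ)/def2-SVP with the class's median added came within 1.1 kcal/mol of the barrier at ωB97M-V/def2-TZVP in eight of ten or more of these steps: allow for as much on a next step of the class. On this step itself 5.5 kcal/mol with the median added gives 10.6 kcal/mol, 0.7 kcal/mol from the 9.9 kcal/mol at ωB97M-V/def2-TZVP: within that allowance; with nothing added the two barriers lie 4.4 kcal/mol apart; this step is itself among the 462 steps counted.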